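Trust nothing here but the drawing, so begin at the reactant end of the path: `C[C:5](=O)[C@:9]1(C)[CH:8]=[CH:2][C:7](C)=[CH:4]1>>C[C:5](=O)[C@@H:4]1[C:9](C)=[CH:8][CH:2]=[C:7]1C`. Read the left side atom by atom. C9 is a ring carbon that carries a methyl group and the acetyl group, whose carbonyl carbon is C5. The ring has five members, in the order C9, C8, C2, C7, C4, and C4 is joined back to C9. C2-C8 and C4-C7 are drawn double, C7 carries the second methyl group, and C4 bears one hydrogen. Now the right side. C5 is bonded to C4, which still bears its hydrogen, and C9 keeps its methyl group. Count what the drawing demands: C5-C9 breaks, C5-C4 forms, C9-C8 rises to a double bond, C7-C2 rises to a double bond, C4-C7 drops to a single bond and C2-C8 drops to a single bond. So C5 changes partner between two ring atoms that are joined to each other.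

The step drawn here, read from left to right, is a [1,5]-sigmatropic shift of an acyl group around a cyclopentadiene ring.

Heights and distances have to come from the calculation, and a sceptic asks for its terms. Its terms for energies: barriers are counted from the minimum at the reactant end of the path; unless something else is named they are given in electronic energy, in the gas phase, at B3LYP-D3(BJ)/def2-SVP. Its terms for bonds: bond orders are Wiberg bond orders in the IAO basis.

Start with the atom that moves. Where does C5 stand between C9 and C4 on the climb, and at what price? At 26% of the stretch of the path in which the bonds change the electronic energy at B3LYP-D3(BJ)/def2-SVP in the gas phase is 10.2 kcal/mol above the minimum at the reactant end of the path, with C5-C4 at 2.22 Å (bond order 0.08), C5-C9 at 1.62 Å (0.83).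

Now turn to the top of the climb, with C5 still in view. Where does the transition state lie? The transition state comes at 56% of the stretch of the path in which the bonds change, and judged by how far the bond changes have come, the transition state is central. What do C5-C4 and C5-C9 look like there? At 56% of the stretch of the path in which the bonds change the electronic energy at B3LYP-D3(BJ)/def2-SVP in the gas phase is 22.9 kcal/mol above the minimum at the reactant end of the path, with C5-C4 at 1.94 Å (bond order 0.40), C5-C9 at 1.95 Å (0.41).

How high is the barrier, counted at two levels? The climb comes out as a barrier of 22.9 kcal/mol in electronic energy above the minimum at the reactant end of the path at B3LYP-D3(BJ)/def2-SVP in the gas phase. Beside it stands a barrier of 26.9 kcal/mol in electronic energy above the minimum at the reactant end of the path at ωB97M-V/def2-TZVP//B3LYP-D3(BJ)/def2-SVP in the gas phase. The path runs in one stage.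

Now look at C9, which has to give up C5. Past the transition state, what remains of C5-C9, and what has C5-C4 become? At 99% of the stretch of the path in which the bonds change the electronic energy at B3LYP-D3(BJ)/def2-SVP in the gas phase is 3.9 kcal/mol above the minimum at the reactant end of the path, with C5-C4 at 1.57 Å (bond order 0.88), C5-C9 at 2.32 Å (0.05). At 99% of that stretch the path is not yet at its end: the energy there lies 7.8 kcal/mol above the minimum at the product end of the path. The calculation gives a -3.9 kcal/mol reaction energy in electronic energy between the minima at the two ends of the path at B3LYP-D3(BJ)/def2-SVP in the gas phase.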